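The forecaster thought first of the two partners on the page and of the one step that should join them. Here they are, with the reaction as drawn: `c1c(CO/N=C2\C[C@@H](c3ccccc3)N(C[CH:2]=[CH2:1])[C@@H](c3ccccc3)[C@@H]2CC)cccc1.[C:7](#[N+:3][O-:8])c1ccc(cc1)F>>O(Cc1ccccc1)/N=C1/[C@@H](CC)[C@H](c2ccccc2)N([C@H](c2ccccc2)C1)C[C@H:2]1[CH2:1][C:7](c2ccc(F)cc2)=[N:3][O:8]1`. The drawing shows a cycloaddition of a nitrile oxide to a terminal alkene. In the drawing, C1 is the terminal carbon of the allyl group on the ring nitrogen and C2 is its neighbour, while C7 is the carbon of the nitrile oxide and O8 its oxygen. In the product, C1-C7 and C2-O8 are new bonds. The forecaster saw the drawings, the bonds that change, the method and the questions, but no number.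

What has to be known here? Two things: how high the barrier is, and how long the two forming bonds are at the saddle point. And what can structures say about a barrier? The forecaster judged the alkene to be unactivated. It thought the allylic nitrogen would add only a small inductive withdrawal. The ring framework one carbon from the reacting centre should add little penalty. Fluorine on the aryl group should change the electronics very little. The forecaster reasoned from the barrier that simple nitrile oxides should have with simple alkenes. It expected the phenyl rings of the substrate to make dispersion contacts with the incoming aryl group, and that contact should lower the barrier. The forecaster reasoned that a strongly exothermic step should have an early transition state, so both forming bonds should remain long. It expected C1-C7 to be the shorter bond and C2-O8 the longer one despite oxygen's smaller size.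

How large is the barrier, then? The structures and energies rest on a neural network potential named OrbMol v2. The potential mimics ωB97M-V with def2-TZVPD. A small network trained on like steps at the potential's target DFT level corrected geometries and energies alike. Counting starts at the separate molecules, with gas-phase electronic energy. The step faces a 12.1 kcal/mol barrier. The blind guess of 10.0 kcal/mol for the barrier proved 2.1 kcal/mol too low. And what separates the two sides overall? The calculation arrives at an energy of reaction of -53.1 kcal/mol between the separate, relaxed molecules of the two sides. One initial conformer lies behind the barrier.

Distances at the transition state need a scale to be read against. The new bonds in the product provide one, with C1-C7 measuring 1.50 Å at the path's end and a C2-O8 distance of 1.45 Å at the product end of the path. GFN2-xTB yielded both the charges and the Wiberg bond orders. The forming bonds show C1-C7 with a bond order of 0.27 in the transition state and C2-O8 with a bond order of 0.18. What of the bonds inside the two partners? Those stand at C1-C2 with a bond order of 1.68, C7-N3 with a bond order of 2.05 and N3-O8 with a bond order of 1.38.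

Two distances remain to be asked for. The optimised structure has C1-C7 at 2.18 Å in the transition structure. The forecast of 2.25 Å for C1-C7 ended up 0.07 Å too long. On the oxygen side comes a C2-O8 distance of 2.29 Å at the saddle. The guess of 2.40 Å for C2-O8 lay 0.11 Å too long.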